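Around the reacting atoms of `N[C:4]1=[N:1]C[CH:7](O)[N:6]1N>>N/[C:4]([N:1]1C[CH:7]1O)=[N:6]\N` the drawing shows an amino group on C4, a hydroxyl group and a hydrogen on C7, and a second amino group on N6, while N1 carries no group of its own and is joined through a methylene carbon to C7. The class of this step gathers steps that start from one molecule, drawn from two public data sets and recomputed alike, in each of which, as here, a carbon-nitrogen bond forms, a carbon-nitrogen bond breaks, a carbon-nitrogen single bond becomes a double bond and a carbon-nitrogen double bond becomes a single bond. In the steps of one class the same bonds change and the same ones share an atom; the members have at most 9 non-hydrogen atoms. The reactant is a five-membered ring of C4, N1, the methylene carbon, C7 and N6, with a double bond between C4 and N1. The two ring nitrogens are separated on one side by C4 alone and on the other by the methylene carbon and C7. In this step C7-N6 breaks and C7-N1 forms, so C7 passes from one ring nitrogen to the other. N6-C4 rises to a double bond and C4-N1 drops to a single bond. At the saddle point the reacting atoms C7, N1, C4 and N6 form a ring of four atoms. The product has a new three-membered ring of N1, the methylene carbon and C7, with the hydroxyl group on C7; N1 now bears C4 as a substituent outside the ring, and N6 stands in an open chain as the double-bonded partner of C4. On geometries from B3LYP-D3(BJ)/def2-SVP throughout: electronic energies in the gas phase, with barriers from the minimum at the reactant end of the path. This step's barrier is 61.8 kcal/mol at B3LYP/def2-SVP and 62.2 kcal/mol at B3LYP-D3(BJ)/def2-SVP: it moves by +0.4 kcal/mol. Its class, 83 steps computed alike, has a median of 0.0 kcal/mol for that change, with eight of ten from -0.8 kcal/mol to +0.7 kcal/mol: this step lies inside that span. A small median move, 0.0 kcal/mol: the allowance is what to mind; for a next step of this class computed alike, add the class's median to its barrier at B3LYP/def2-SVP and allow 0.8 kcal/mol either way for the barrier at B3LYP-D3(BJ)/def2-SVP: the sum lay that near in eight of ten or more of the steps counted. With nothing added this step's barriers at B3LYP/def2-SVP and at B3LYP-D3(BJ)/def2-SVP lie 0.4 kcal/mol apart; with the median added the sum reads 61.8 kcal/mol and misses by 0.4 kcal/mol: within the allowance. This step is itself among the 83 steps counted.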